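Which bonds have to be made and broken can be read from the atom labels in `CC(=O)[N-:7][N+:5](C)=[CH2:1].C=CC[CH:3]=[CH2:4]>>C=CC[C@H:3]1[CH2:1][N:5](C)[N:7](C(C)=O)[CH2:4]1`. The step drawn here, read from left to right, is a 1,3-dipolar cycloaddition of an azomethine imine to an alkene. On the left stands a chain of three atoms: C1 is a methylene end, double-bonded to N5, which carries a methyl group and the formal positive charge. N5 is joined to N7, which carries an acetyl group and the formal negative charge. The partner is a five-carbon diene, and its reacting double bond is C3-C4: C3 bears an allyl group and one hydrogen, and C4 is a methylene end. Two bonds form: C1-C3 joins the two carbons named, and N7-C4 joins the acetyl-bearing nitrogen to the methylene end of the alkene. C1-N5 drops to a single bond, and C3-C4 drops to a single bond. The product has a five-membered ring holding C1, C3, C4, N5 and N7, with both formal charges gone. C3 is a stereocentre in the product, drawn with one configuration. Barriers are told in electronic energy, at B3LYP-D3(BJ)/def2-SVP; as its zero a barrier has the separated molecules; no structure was relaxed in a solvent model: each such model acts on the gas-phase geometries as they are. This step's barrier stands at 7.5 kcal/mol in the gas phase and at 9.0 kcal/mol in a conductor-like polarizable continuum model of acetonitrile, a shift of +1.5 kcal/mol with the change of medium. Across the 221 steps counted in this class, the barrier shifts by a median of +3.0 kcal/mol, in eight of ten steps by +1.4 kcal/mol to +5.1 kcal/mol; this step is one of the counted; it lies within that span. When a further step of the class is taken up, the estimate of the barrier in the conductor-like model of acetonitrile is the value in the gas phase plus 3.0 kcal/mol; the margin on that is 2.1 kcal/mol, the farthest that the span runs from its median; the margin is as wide as the shift scatters in the class and says nothing of a model's accuracy; with 2.1 kcal/mol of margin on 3.0 kcal/mol, eight cases of ten share the sign of the shift, while its size runs from +1.4 kcal/mol to +5.1 kcal/mol. For the step at hand, 7.5 kcal/mol plus 3.0 kcal/mol gives 10.5 kcal/mol; the barrier computed in the conductor-like model of acetonitrile is 9.0 kcal/mol; the gap, 1.5 kcal/mol, lies inside the margin; the barrier in the gas phase, left as it is, lies just as far from the value computed in the conductor-like model of acetonitrile, 1.5 kcal/mol.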